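`C[S@@:7](=[O:9])[CH2:8][CH2:4]c1c(F)c(F)c(F)c(F)c1F`

What does this step do to its bonds, and what barrier can I carry over to the next step like it?

Start with the bonds that have to change: H4-O9 forms, while H4-C4 and C8-S7 break, in the reaction `C[S@@:7](=[O:9])[CH2:8][CH2:4]c1c(F)c(F)c(F)c(F)c1F>>C[S:7][OH:9].Fc1c(F)c(F)c([CH:4]=[CH2:8])c(F)c1F`. The step drawn here, read from left to right, is a sulfoxide syn elimination.

Take the left side of the drawing. The reactant is one neutral molecule, a sulfoxide. Its sulfur, S7, bears three groups: a methyl group, the oxygen O9, drawn with a double bond, and the methylene carbon C8. The drawing also fixes the configuration at S7. C8 is joined to C4, a second methylene carbon. C4 carries H4, one unnamed hydrogen and a benzene ring whose other five positions each hold a fluorine atom. Now count along the chain: O9 sits on S7, S7 on C8, C8 on C4, and C4 holds H4. The hydrogen that O9 takes up comes from the carbon two bonds away from sulfur.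

The right side of the drawing has two molecules. In the small one, S7 bears only the methyl group and O9, O9 bears the former H4, and the sulfur-oxygen bond is drawn single. In the other, C4-C8 rises to a double bond, C4 bears the fluorinated ring and one hydrogen, and C8 is a methylene end with two hydrogens.

Electronic energies in the gas phase, barriers from the reactant at its lowest located minimum; both levels on geometries from B3LYP-D3(BJ)/def2-SVP. Between B3LYP/def2-SVP and B3LYP-D3(BJ)/def2-SVP this step's barrier moves by +1.9 kcal/mol: from 19.6 kcal/mol to 21.5 kcal/mol. The moves of 121 steps computed alike in its class have the median +1.0 kcal/mol; eight of ten of those steps lie between +0.1 kcal/mol and +2.1 kcal/mol: this step lies inside that span. The median move of the class, +1.0 kcal/mol, falls short of the allowance in size, so the allowance weighs more; what carries over to a next step computed alike is the barrier at B3LYP/def2-SVP plus the class's median, with an allowance of 1.1 kcal/mol, as an estimate of the barrier at B3LYP-D3(BJ)/def2-SVP: of the steps counted, eight of ten or more bear that out. Left as it stands, this step's 19.6 kcal/mol at B3LYP/def2-SVP lies 1.9 kcal/mol from its barrier at B3LYP-D3(BJ)/def2-SVP; the class's median added gives a sum of 20.6 kcal/mol, 0.9 kcal/mol away: within the allowance. This step is itself among the 121 steps counted. Oxidised sulfur needs a larger basis than def2-SVP. With the geometries unchanged, a better level, ωB97M-V/def2-TZVP, gives this step a barrier of 32.9 kcal/mol.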